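How high is the barrier of this reaction, and what margin do I keep on a further reaction of its class?

Start with the groups at the reacting atoms, as the drawing has them: `[CH:4]#[N+:5][CH2-:6].COC(C[C:2]#[CH:1])OC>>COC(C[C:2]1=[CH:1][CH:4]=[N:5][CH2:6]1)OC`. The step drawn here, read from left to right, is a 1,3-dipolar cycloaddition of a nitrile ylide to an alkyne.

Take the ylide, `[CH:4]#[N+:5][CH2-:6]`, on its own. It has three atoms in a row besides its hydrogens, and it carries no substituent. C4 bears one hydrogen and C6 bears two, and nothing else sits on either carbon. N5 stands between them, triply bonded to C4 and singly bonded to C6. The formal positive charge is on N5, and the formal negative charge is on C6.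

Now the alkyne, `COC(C[C:2]#[CH:1])OC`. It is a terminal alkyne: C1 bears one hydrogen, and C2 bears the side chain. Right next to C2 stands a methylene group, and that group leads to a carbon with one hydrogen and two methoxy groups. The oxygen atoms of those methoxy groups stand three bonds away from C2. Neither the methylene group nor the carbon with the methoxy groups has a bond that changes in the drawing.

The labels pair the ends of the two molecules. C4-C1 forms between the two carbons that each bear one hydrogen. C6-C2 forms between the methylene end of the ylide and the carbon of the alkyne that holds the side chain. C1-C2 is triple in the alkyne and double in the product, and the triple bond of the ylide ends as a carbon-nitrogen double bond.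

What is new in the product, `COC(C[C:2]1=[CH:1][CH:4]=[N:5][CH2:6]1)OC`, is a five-membered ring of C1, C2, C6, N5 and C4, with no formal charge on any atom. In it C1 and C4 each still bear one hydrogen, C6 still bears two, and C2 still bears the side chain with both methoxy groups.

Counted from the separated molecules; in this class two molecules meet at the saddle point; all at B3LYP-D3(BJ)/def2-SVP, geometries and harmonic frequencies too, as ideal gases at 298.15 K and 1 atm each. A Gibbs free energy of activation adds to the electronic barrier the changes in zero-point energy, thermal enthalpy and, times minus the temperature, entropy. This reaction's barrier: 7.4 kcal/mol in electronic energy, 19.6 kcal/mol in free energy; the correction is +12.2 kcal/mol. By itself the entropy term is +11.6 kcal/mol: two molecules that moved freely are one unit at the saddle point, and that motion is now vibration. 31 reactions counted for the class: a median correction of +12.4 kcal/mol, four in five between +11.3 kcal/mol and +13.9 kcal/mol; here it lies inside that range. Among these reactions a correction of +12.4 kcal/mol brought the electronic barrier to the one in free energy, within a margin of 1.5 kcal/mol, in at least four cases in five. Here: 19.8 kcal/mol by the sum, 19.6 kcal/mol by the calculation: 0.2 kcal/mol apart, inside the margin.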